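Two bonds have to be made in `CC(=O)[N-:9][N+:1](C)=[CH2:5].c1coc([C:8]#[CH:2])n1>>CC(=O)[N:9]1[N:1](C)[CH2:5][CH:2]=[C:8]1c1ncco1`: C5-C2 and N9-C8. C5-N1 drops to a single bond, and the triple bond C2-C8 ends as a double bond; both atom pairs stay joined. The step drawn here, read from left to right, is a 1,3-dipolar cycloaddition of an azomethine imine to an alkyne.

At the start, N1 carries a formal positive charge, a methyl group and the double bond to the methylene end C5. N9, next to it, carries a formal negative charge and an acetyl group. The alkyne has its hydrogen on C2 and an oxazole ring on C8, attached through the ring carbon between oxygen and nitrogen. C5 joins the terminal carbon C2, and N9 joins C8, the carbon that bears the oxazole ring. The two formal charges are gone in the product, which carries a new five-membered ring.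

How high does the energy stand at the saddle point between these two ends? One saddle point can be quoted as several numbers, all correct, so how far does the figure move from level to level on unchanged geometries? And where does the step lead?

To fix one number, here the level is ωB97M-V/def2-TZVP//B3LYP-D3(BJ)/def2-SVP in the gas phase, energies are told in electronic energy and a barrier is measured from the separated molecules, save where something else is named. The calculation gives the saddle point a barrier of 10.4 kcal/mol at ωB97M-V/def2-TZVP//B3LYP-D3(BJ)/def2-SVP in the gas phase, in electronic energy, above the separated molecules.

Other levels now enter on the same structures. With the saddle point and the minima on both sides kept as optimised at B3LYP-D3(BJ)/def2-SVP, the barrier in electronic energy above the separated molecules in the gas phase comes to 4.4 kcal/mol at B3LYP-D3(BJ)/def2-SVP, 7.9 kcal/mol at B3LYP-D3(BJ)/def2-TZVP, 3.7 kcal/mol at PBE0-D3(BJ)/def2-SVP, 6.6 kcal/mol at PBE0-D3(BJ)/def2-TZVP and 10.4 kcal/mol at ωB97M-V/def2-TZVP.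

Each figure can also be set against the level of the geometry itself. With B3LYP-D3(BJ)/def2-SVP as the reference, B3LYP-D3(BJ)/def2-TZVP//B3LYP-D3(BJ)/def2-SVP gives a barrier, counted from the separated molecules, that is 3.5 kcal/mol higher, in electronic energy in the gas phase. In the next comparison, with B3LYP-D3(BJ)/def2-SVP as the reference, PBE0-D3(BJ)/def2-SVP//B3LYP-D3(BJ)/def2-SVP moves the barrier, counted from the separated molecules, by no more than 0.7 kcal/mol, in electronic energy in the gas phase: the two values count as about the same. In the last one, with B3LYP-D3(BJ)/def2-SVP as the reference, PBE0-D3(BJ)/def2-TZVP//B3LYP-D3(BJ)/def2-SVP gives a barrier, counted from the separated molecules, that is 2.2 kcal/mol higher, in electronic energy in the gas phase.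

The step has a -56.8 kcal/mol reaction energy at B3LYP-D3(BJ)/def2-SVP in the gas phase, in electronic energy, between the minima at the two ends of the path. The step has a -58.7 kcal/mol reaction energy at ωB97M-V/def2-TZVP//B3LYP-D3(BJ)/def2-SVP in the gas phase, in electronic energy, between the minima at the two ends of the path.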